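The first thought on seeing `C[C@:1](c1cccc(F)c1)([CH2:5][CH:9]=[CH2:7])[CH:8]=[CH2:6]>>C/[C:1](c1cccc(F)c1)=[CH:8]/[CH2:6][CH2:7][CH:9]=[CH2:5]` goes to the quaternary carbon, which carries a methyl group, a vinyl group, an allyl group and a meta-fluorophenyl ring. As drawn, from left to right, this step is a Cope rearrangement. C1 is the quaternary carbon, bonded to C5 of the allyl group and to C8 of the vinyl group. C5 is bonded to C9, C9 is double-bonded to C7, and C8 is double-bonded to C6. C7 and C6 are the unsubstituted terminal carbons of the two alkenes. The bond C5-C1 breaks and C7-C6 forms. C9-C5 and C1-C8 rise to double bonds, while C7-C9 and C8-C6 drop to single bonds. The reacting atoms form a ring of six atoms, in the chair shape. The aryl ring stands on C1, so in the product it is conjugated with the new double bond of a trisubstituted alkene, and a terminal alkene remains at the other end of the chain.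

The forecaster reasoned that the aryl ring on C1 would delocalize the odd-electron density building there as C5-C1 stretched. It reasoned that a radical-stabilizing group at a terminus of the breaking bond would pull the transition state toward two allyl halves set apart. The forecaster expected both C5-C1 and C7-C6 to be long at the transition state, with the breaking bond longer than the forming one. It expected C7-C6 to be less perturbed because that bond would join two unsubstituted terminal carbons. The forecaster judged the reaction to be downhill because a trisubstituted alkene conjugated with the aryl ring would replace a quaternary center with an isolated ring. It expected that drive and the aryl stabilization to lower the free-energy barrier, but the cost of organizing the chair should work against them. It concluded that the transition state would be central because the breaking bond should be well stretched while the forming bond should be moderately developed, and the product should be more stable.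

The saddle point carries a single imaginary frequency of 475i cm-1. The path has a single stage. In the calculation the breaking bond stretches between a C5-C1 distance of 1.56 Å at the reactant end of the path and a C5-C1 distance of 2.13 Å at the transition state. The forecast of 2.20 Å for C5-C1 turned out 0.07 Å too long, which counts as a hit. For the forming bond the path has a C7-C6 distance of 1.55 Å at the product end of the path and a C7-C6 distance of 2.16 Å at the transition state. The forecast of 2.05 Å for C7-C6 turned out 0.11 Å too short, which counts as a hit. Side by side, C7-C6 at the transition state, 2.16 Å, and C5-C1, 2.13 Å, are about the same. Of the stretching of the two forming and breaking bonds in the imaginary mode, C7-C6 makes up 56%.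

Charges are IAO charges and bond orders are Wiberg bond orders in the IAO basis, at B3LYP-D3(BJ)/def2-SVP. The two bonds of the ring that form and break carry a bond order of 0.44 for C5-C1 at the transition state and a bond order of 0.41 for C7-C6. The ring also holds a bond order of 1.43 for C9-C5 and a bond order of 1.36 for C1-C8. Its remaining two bonds have a bond order of 1.48 for C7-C9 and a bond order of 1.50 for C8-C6. C5-C1 has made 54% of its change in bond order, and C7-C6 has made 42% of its change in bond order. On average the two forming and breaking bonds stand at 48% of their change in bond order. On the position of the saddle point along the path, the blind forecast that the transition state would be central holds: this is a central transition state.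

The level is ωB97M-V/def2-TZVP//B3LYP-D3(BJ)/def2-SVP in the gas phase, the energies are given in free energy (harmonic, 1 atm) and a barrier is counted from the reactant at its lowest located minimum, unless something else is named. The step carries a -4.9 kcal/mol reaction energy in free energy (harmonic, 1 atm) between the reactant and the product, each at its lowest located minimum at ωB97M-V/def2-TZVP//B3LYP-D3(BJ)/def2-SVP in the gas phase. The calculation gives a barrier of 38.3 kcal/mol in free energy (harmonic, 1 atm) above the reactant at its lowest located minimum at ωB97M-V/def2-TZVP//B3LYP-D3(BJ)/def2-SVP in the gas phase. The blind forecast of 28.0 kcal/mol for the barrier in free energy (harmonic, 1 atm) above the reactant at its lowest located minimum at ωB97M-V/def2-TZVP//B3LYP-D3(BJ)/def2-SVP in the gas phase turned out 10.3 kcal/mol too low.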